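`FC(F)(F)[C:1]([CH:9]=[CH2:2])=[CH2:7].O=C1OC[CH:6]=[CH:8]1`

Notes to self on the four-way fork. Start with the ring in which the bonds change: at every one of the four transition states the reacting atoms form a ring of six atoms, made of C2, C9, C1 and C7 from the diene `FC(F)(F)[C:1]([CH:9]=[CH2:2])=[CH2:7]` plus C6 and C8 from the lactone `O=C1OC[CH:6]=[CH:8]1`. The trifluoromethyl group stands on C1. In the lactone, C8 is the ring carbon joined to the carbonyl carbon, and C6 is joined to the methylene group next to the ring oxygen.

The fork has two switches. One is which end of the diene meets which lactone carbon. On the two meta paths, C2-C6 forms and C7-C8 forms, giving `O=C1OC[C@@H:6]2[CH2:2][CH:9]=[C:1](C(F)(F)F)[CH2:7][C@H:8]12` by the endo meta path and `O=C1OC[C@H:6]2[CH2:2][CH:9]=[C:1](C(F)(F)F)[CH2:7][C@@H:8]12` by the exo meta path. These two drawings are mirror images, and the hand drawn is arbitrary: each path gives both enantiomers. On the two para paths, C2-C8 forms and C7-C6 forms, and both give `O=C1OC[C@@H:6]2[CH2:7][C:1](C(F)(F)F)=[CH:9][CH2:2][C@H:8]12`. The other switch is the shape of the transition state, endo or exo. Common to all four as drawn: C9-C1 rises to a double bond, while C2-C9 drops to a single bond, as do the other two old double bonds.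

Questions to carry along: how far has each new bond come at each saddle point? How high is each barrier? How wide is the spread over the four?

A convention for the bond counting: the bond orders are of Wiberg's kind, in the IAO basis, at B3LYP-D3(BJ)/def2-SVP. Endo meta path: C2-C6 has covered 38% of the way to its product bond order at the transition state of the endo meta path, and C7-C8 has covered 31% of the way to its product bond order. This path also shows a synchronicity of 0.91 at the transition state of the endo meta path. Endo para path: C2-C8 has covered 29% of the way to its product bond order at the transition state of the endo para path, and C7-C6 has covered 38% of the way to its product bond order. Its saddle point has a synchronicity of 0.87 at the transition state of the endo para path. Exo para path: C2-C8 has covered 29% of the way to its product bond order at the transition state of the exo para path, and C7-C6 has covered 39% of the way to its product bond order. Here the calculation finds a synchronicity of 0.86 at the transition state of the exo para path. Exo meta path: C2-C6 has covered 36% of the way to its product bond order at the transition state of the exo meta path, and C7-C8 has covered 32% of the way to its product bond order. For this pair of bonds, at the transition state of the exo meta path, C2-C6 and C7-C8 are about equally far along, and the computed structure has a synchronicity of 0.94 at the transition state of the exo meta path. As for the position along the way, the transition state is early in all four paths.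

Now the energies, and the convention for them: barriers are counted from the separated molecules; unless something else is named they are given in electronic energy, in the gas phase, at ωB97M-V/def2-TZVP//B3LYP-D3(BJ)/def2-SVP. All four barriers from the common zero, in rising order of the barrier in electronic energy above the separated molecules at ωB97M-V/def2-TZVP//B3LYP-D3(BJ)/def2-SVP in the gas phase: the endo para path, 18.8 kcal/mol, and the exo meta path, 19.1 kcal/mol, and the exo para path, 19.1 kcal/mol, and the endo meta path, 19.6 kcal/mol, about the same. The spread comes to a range of 0.8 kcal/mol between the lowest and the highest value of the barrier in electronic energy above the separated molecules at ωB97M-V/def2-TZVP//B3LYP-D3(BJ)/def2-SVP in the gas phase in the series. The products next, in rising order of the reaction energy in electronic energy between the separate, relaxed molecules of the two sides at ωB97M-V/def2-TZVP//B3LYP-D3(BJ)/def2-SVP in the gas phase: the endo para path, -47.0 kcal/mol, and the exo para path, -47.0 kcal/mol, and the endo meta path, -46.5 kcal/mol, and the exo meta path, -46.5 kcal/mol, about the same.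

Pairwise checks for later. Same endo shape, different bond pairing: the barrier in electronic energy above the separated molecules at ωB97M-V/def2-TZVP//B3LYP-D3(BJ)/def2-SVP in the gas phase of the endo meta path and that of the endo para path lie 0.8 kcal/mol apart, which counts as about the same. Same bond pairing, different shape: the barrier in electronic energy above the separated molecules at ωB97M-V/def2-TZVP//B3LYP-D3(BJ)/def2-SVP in the gas phase of the endo para path and that of the exo para path lie 0.3 kcal/mol apart, which counts as about the same. Verdict to remember: the endo para path and the exo para path lie too close to name a winner.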